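`CC(=O)[CH:3]=[N+:8]=[N-:1].CS(=O)(=O)[C:7](C)=[CH2:9]`

Two groups stand out in this drawing, an acetyl group on the diazo carbon C3 and a methylsulfonyl group on the alkene carbon C7: `CC(=O)[CH:3]=[N+:8]=[N-:1].CS(=O)(=O)[C:7](C)=[CH2:9]>>CC(=O)[C@H:3]1[N:8]=[N:1][CH2:9][C@@:7]1(C)S(C)(=O)=O`. The step drawn here, read from left to right, is a 1,3-dipolar cycloaddition of a diazo compound to an alkene.

The diazo molecule, `CC(=O)[CH:3]=[N+:8]=[N-:1]`, brings a chain of three reacting atoms. C3 carries one hydrogen and the acetyl group, whose carbonyl carbon is bonded directly to C3. C3 is double-bonded to N8, the middle nitrogen, which bears the formal positive charge. N8 is double-bonded in turn to N1, the end nitrogen, which bears the formal negative charge and carries no other group. The alkene, `[CH2:9]=[C:7](C)S(C)(=O)=O`, brings two reacting atoms. C7 carries a methyl group and the methylsulfonyl group, which is attached through its sulfur. C9 is the methylene end of the double bond and has two hydrogens.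

Two bonds form. The new bond C3-C7 joins the diazo carbon to the substituted alkene carbon, and the new bond N1-C9 joins the end nitrogen to the methylene end. C3-N8 drops to a single bond, and C7-C9 drops to a single bond. At the saddle point the reacting atoms form a ring of five atoms, and the acetyl carbonyl group there is s-trans to the C3-N8 bond.

The product, `CC(=O)[C@H:3]1[N:8]=[N:1][CH2:9][C@@:7]1(C)S(C)(=O)=O`, is a neutral ring of five atoms with a nitrogen-nitrogen double bond in it and no formal charges. C3 keeps its hydrogen and acetyl group, C7 keeps its methyl and methylsulfonyl groups, and both are now stereocentres.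

Gas phase, electronic energies, barriers from the separated molecules; the geometries come from B3LYP-D3(BJ)/def2-SVP. +7.0 kcal/mol: by so much this step's barrier moves from B3LYP-D3(BJ)/def2-SVP, 11.2 kcal/mol, to B3LYP-D3(BJ)/def2-TZVP, 18.2 kcal/mol. Its class, 633 steps computed alike, has a median of +2.9 kcal/mol for that change, with eight of ten from +2.1 kcal/mol to +4.3 kcal/mol: this step lies over the upper end of that span. The barrier at B3LYP-D3(BJ)/def2-SVP with the class's median added came within 1.4 kcal/mol of the barrier at B3LYP-D3(BJ)/def2-TZVP in eight of ten or more of these steps: allow for as much on a next step of the class. On this step itself 11.2 kcal/mol with the median added gives 14.1 kcal/mol, 4.1 kcal/mol from the 18.2 kcal/mol at B3LYP-D3(BJ)/def2-TZVP: outside that allowance.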